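The forecaster's first thought on seeing `C/[CH:2]=[C:5](\C)[C:7](O)(O)[NH2:9]` and `C[CH:2]([C:5](C)=[C:7](O)O)[NH2:9]` was that the amino group should simply hop from one end of a three-carbon unit to the other. Read off the drawings, that is what has to be accounted: in the reactant N9 sits on C7, the carbon that also carries two hydroxyl groups, and C2 is joined to C5 by a double bond. In the product N9 sits on C2. C2-N9 forms and C7-N9 breaks. C2-C5 drops to a single bond, and C7-C5 rises to a double bond. The four reacting atoms are C2, C5, C7 and N9.

The forecaster pictured a transition state in which the nitrogen bridges both end carbons over the middle one. It reasoned that such a small cyclic arrangement would give poor overlap, and that the carbon skeleton would have to be bent out of its usual shape. On that ground it expected the barrier to be a demanding one for a thermal rearrangement. The forecaster thought the two hydroxyl groups should help C7 let go of the nitrogen, since their lone pairs could steady positive character there. It expected the methyl groups to matter hardly at all. These helpers, it reasoned, would shave something off the barrier, but it expected no easy reaction. The forecaster judged the two sides to be roughly equal in energy, so it expected a central transition state. Both partial bonds to nitrogen should then be stretched to similar lengths, and it guessed that the breaking one would be slightly the longer.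

The saddle point and the energies are the RGD1 data set's: electronic energies at B3LYP-D3/TZVP in the gas phase, each side as the set optimised it. The set assigned the saddle point to this reaction with a trained classifier and reports no path followed from it at a DFT level. Bond orders (Wiberg, IAO basis) and IAO charges are ours, at B3LYP-D3(BJ)/def2-SVP on the set's geometries.

The geometry comes before the energies. At the saddle point the reacting atoms form a ring of four atoms, and the new contact from nitrogen appears as C2-N9 at 2.38 Å at the transition state. For this bond, the forecast of 2.05 Å for C2-N9 is 0.33 Å shorter than the calculated value. The old attachment of the nitrogen is found as C7-N9 at 2.40 Å. The forecast of 2.12 Å for C7-N9 is 0.28 Å shorter than the calculated value. Set side by side, C2-N9 at the transition state, 2.38 Å, and C7-N9, 2.40 Å, are about the same.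

Lengths are one way of reading a partial bond; bond orders are another. The nitrogen's two contacts come out as C2-N9 with a bond order of 0.39 at the transition state and C7-N9 with a bond order of 0.31. The carbon skeleton has C2-C5 with a bond order of 1.45 and C7-C5 with a bond order of 1.27. Expressed as shares of the change between reactant and product, C2-N9 stands at 38% of its change in bond order, and C7-N9 stands at 71% of its change in bond order. As for the pair as a whole, the two forming and breaking bonds have made 55% of their change in bond order on average. On where that places the saddle point between the two sides: the blind forecast that the transition state would be central holds: the transition state is central.

Now the energies. The calculation gives a reaction energy that comes to 5.7 kcal/mol. At this level the product lies higher than the forecaster's guess of roughly equal energies would put it. For the back reaction there is a reverse barrier above the product that comes to 61.7 kcal/mol. In the forward direction the amino shift has a barrier above the reactant that comes to 67.4 kcal/mol. Regarding this height, the blind forecast of 43.0 kcal/mol for the barrier lies 24.4 kcal/mol under the calculated value.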